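What sits on and next to the reacting atoms can be read straight from the drawing: `c1cc([C:7](COC/[CH:9]=[CH:4]/[CH:3]=[CH2:1])=[CH2:8])ccn1>>c1cc([C@@:7]23COC[C@@H:9]2[CH:4]=[CH:3][CH2:1][CH2:8]3)ccn1`. The step drawn here, read from left to right, is an intramolecular Diels-Alder reaction. C7 carries a pyridine ring, joined through the ring carbon opposite the nitrogen, and a methylene group that leads to an ether oxygen. Its partner in the double bond, C8, is a methylene end. C9 carries the other methylene group of the ether and opens a chain of four carbons, C9, C4, C3 and C1, with double bonds between C9 and C4 and between C3 and C1. C1 is a methylene end as well. The reactant is one molecule with a single ring, the pyridine, in which the diene and the alkene are tied to each other by a tether of three atoms: methylene, oxygen, methylene. On the product side, C1-C8 forms between the two methylene ends, and C9-C7 closes between the two carbons that carry the tether. No pair of bonded atoms comes apart. C4-C9 drops to a single bond, C1-C3 drops to a single bond, C8-C7 drops to a single bond, and C3-C4 rises to a double bond. The product has two rings besides the pyridine: a six-membered carbocycle with one double bond, and a five-membered ring holding the ether oxygen. These two rings share the C9-C7 bond. C7 has four carbon neighbours and bears no hydrogen, C9 bears one hydrogen, and both are drawn as stereocentres. Electronic energies in the gas phase are used throughout; both levels are run on one set of geometries, from B3LYP-D3(BJ)/def2-SVP; a reaction energy is the difference between the reactant and the product, each at its lowest located minimum. At M06-2X/def2-TZVP this step's reaction energy is -34.8 kcal/mol; at ωB97M-V/def2-TZVP it is -38.3 kcal/mol: a shift of -3.5 kcal/mol. Within the class, over 360 counted steps, the shift has its median at -3.2 kcal/mol; -4.0 kcal/mol to -2.5 kcal/mol holds eight of ten; among those counted, this step lies inside that span. On a further step of the class, the reaction energy at ωB97M-V/def2-TZVP is estimated as the one at M06-2X/def2-TZVP less 3.2 kcal/mol, allowing 0.8 kcal/mol (how far the span above reaches from its median); it is the shift's spread that the margin measures: how near either level comes to the true value is another matter. On this step: -34.8 kcal/mol less 3.2 kcal/mol gives -38.0 kcal/mol; the calculation at ωB97M-V/def2-TZVP has -38.3 kcal/mol; the difference, 0.3 kcal/mol, is inside the margin.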